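`CC(=O)[C:3]#[N+:8][N-:4]C.C[Si](C)(C)[C:5]#[CH:1]`

The ring in which the bonds change has five atoms, C3, N8, N4, C1 and C5, and they come from the two molecules of `CC(=O)[C:3]#[N+:8][N-:4]C.C[Si](C)(C)[C:5]#[CH:1]>>CC(=O)[c:3]1[n:8][n:4](C)[cH:1][c:5]1[Si](C)(C)C`. One molecule is an open chain of three reacting atoms: C3 is triple-bonded to N8, and N8 is singly bonded to N4. N8 carries a formal positive charge and N4 a formal negative charge. An acetyl group sits on C3, with its carbonyl carbon bonded directly to that atom, and a methyl group sits on N4. The other molecule has a carbon-carbon triple bond between C5 and C1. C5 carries the trimethylsilyl group, with the silicon bonded directly to it, and C1 carries one hydrogen. C3-C5 forms between the acetyl-bearing carbon and the silyl-bearing carbon, and in the same step N4-C1 forms between the methyl-bearing nitrogen and the carbon with the hydrogen. C3-N8 and C5-C1 each drop from a triple to a double bond, and the formal charges on N8 and N4 are gone. The new five-membered ring has N8 and N4 as neighbours, and the acetyl and trimethylsilyl groups stand on adjacent ring carbons. 33 reactions that we have computed ourselves make up a card (a summary in numbers, counted over reactions of one class) of this reaction's class: each is, as drawn, a 1,3-dipolar cycloaddition of a nitrile imine to an alkyne; without exception they pair a nitrile imine with a terminal alkyne; of each the card counts the path that bonds the substituted carbon of the alkyne to the carbon end of the dipole; their size: 10 to 15 non-hydrogen atoms in all. A barrier counts from the separated molecules; all energies are electronic, at ωB97M-V/def2-TZVP//B3LYP-D3(BJ)/def2-SVP in the gas phase. Half of the card's barriers lie under 5.5 kcal/mol, half over it; the middle eight tenths reach from 1.5 kcal/mol to 9.4 kcal/mol. For a member left out, the estimate by the others' median lies 2.3 kcal/mol from its calculated barrier on the mean; it comes within two kcal/mol for 52% of the members. The other members' median gives this reaction 5.4 kcal/mol. Calculated, this reaction's barrier is 6.1 kcal/mol. That lies inside the span of the card's middle eight tenths. Estimate and calculation lie 0.7 kcal/mol apart, the estimate too low; on the mean the card errs by 2.3 kcal/mol, so this miss is the smaller. At the saddle point, for C3-C5 the card's middle eight tenths run from 2.32 Å to 2.47 Å, the card's estimate is 2.36 Å, the calculated length 2.40 Å; for N4-C1 the card's middle eight tenths run from 2.28 Å to 2.45 Å, the card's estimate is 2.37 Å, the calculated length 2.46 Å.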